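`[H]/[C-:7]=[O+:1]\[H].N#C[CH3:8]`

Student: When the hydroxycarbene meets acetonitrile, what happens to the bonds on the way to the product, and where on that way does the top of the barrier lie?

Tutor: Let us begin with the bonds. C7-H8 forms, C7-C8 forms, and C8-H8 breaks. You can read this off the structures. The carbene partner is `[H]/[C-:7]=[O+:1]\[H]`; its carbon C7 carries one hydrogen and is joined to the oxygen O1, which carries a hydrogen of its own. The other partner is `N#C[CH3:8]`; its methyl carbon C8 sits next to the cyano group and holds H8. In the product `N#C[CH2:8][CH2:7][OH:1]` the carbon C7 stands between C8 and O1, and the former H8 is now bonded to C7. The carbene carbon has thus been placed into a bond between carbon and hydrogen of the methyl group. The three reacting atoms C7, C8 and H8 make up a ring of three atoms at the transition state.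

That leaves several questions. How do the three distances stand along the way? Where does the transition state lie? Which of the changing bonds has come further there? And how high is the barrier?

Two conventions are needed: by bond order is meant the Wiberg bond order in the IAO basis, and unless something else is named, an energy here is an electronic energy at B3LYP-D3(BJ)/def2-SVP in the gas phase, and a barrier is counted from the complex of the two partners.

Now walk along the path from the reactant end. Look at H8, which is still held by C8, and at its distance to C7: at 26% of the stretch of the path in which the bonds change the electronic energy at B3LYP-D3(BJ)/def2-SVP in the gas phase is 8.6 kcal/mol above the complex of the two partners, with C7-H8 at 1.69 Å (bond order 0.17), C7-C8 at 2.60 Å (0.12), C8-H8 at 1.15 Å (0.76).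

Where is the top of the barrier? In the calculation, the transition state comes at 44% of the stretch of the path in which the bonds change. As for its character, judged by how far the bond changes have come, the transition state is central.

How do the two new bonds at C7 stand there? C7-H8 is further along than C7-C8 at the transition state. For the breaking bond against the new link between the carbons, at the transition state, C7-C8 is less advanced than C8-H8. Each bond also has its own midpoint: C7-H8 is half changed at 43% of the stretch of the path in which the bonds change, C8-H8 is half changed at 43% of that stretch, and C7-C8 is half changed at 51% of that stretch. On the overall course, along the path the bonds change in one stage.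

Next, look past the transition state. The hydrogen H8 is the atom to watch again, and then the distance between the two carbons C7 and C8: at 76% of the stretch of the path in which the bonds change the electronic energy at B3LYP-D3(BJ)/def2-SVP in the gas phase is 23.3 kcal/mol below the complex of the two partners, with C7-H8 at 1.11 Å (bond order 0.94), C7-C8 at 2.24 Å (0.65), C8-H8 at 2.42 Å (0.00).

There remains the height. The computed path has a barrier of 13.5 kcal/mol in electronic energy above the complex of the two partners at B3LYP-D3(BJ)/def2-SVP in the gas phase. A single-point energy on the same geometries gives a barrier of 18.7 kcal/mol in electronic energy above the complex of the two partners at ωB97M-V/def2-TZVP//B3LYP-D3(BJ)/def2-SVP in the gas phase.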